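`C[C:6](=O)[OH:7].N/[CH:5]=[CH:2]/O`

Acetic acid, `C[C:6](=O)[OH:7]`, meets two alkenes that each carry an amino group on C5: `N/[CH:5]=[CH:2]/O` has a hydroxy group on C2, and `C/[CH:2]=[CH:5]/N` has a methyl group on C2. In both reactions C6-C5 forms, O7-C2 forms and C6-O7 breaks, while the C2-C5 double bond drops to a single bond. The reacting atoms C5, C6, O7 and C2 form a ring of four atoms at the transition state. The varied group sits directly on C2, an atom that gains a bond, and the amino group sits on C5, the other carbon of the double bond.

From the structures, the forecaster reasoned that C5 would push onto C6 and use up the electrons of the double bond. It reasoned that C2 would be left with positive charge for O7 to quench. The forecaster thought that an oxygen lone pair on C2 would stabilise this charge far better than a methyl group. The hydroxy group should also make the whole double bond a better donor toward C6. The forecaster concluded that the hydroxy member would have the lower barrier, and it guessed a definite size for the gap.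

Energies are given in electronic energy at ωB97M-V/def2-TZVP//B3LYP-D3(BJ)/def2-SVP in the gas phase, unless something else is named, and a barrier is counted from the complex of the two partners. The blind forecast that the hydroxy member would have the lower barrier holds: the barrier in electronic energy above the complex of the two partners at ωB97M-V/def2-TZVP//B3LYP-D3(BJ)/def2-SVP in the gas phase for the methyl member, 61.7 kcal/mol, is higher than that for the hydroxy member, 48.5 kcal/mol. Concerning the size of the gap, the blind forecast of 4.0 kcal/mol for the gap by which the hydroxy member would lie below the other, both barriers taken in electronic energy above the complex of the two partners at ωB97M-V/def2-TZVP//B3LYP-D3(BJ)/def2-SVP in the gas phase, came out 9.2 kcal/mol too small. In the calculation, the barrier in electronic energy above the complex of the two partners at ωB97M-V/def2-TZVP//B3LYP-D3(BJ)/def2-SVP in the gas phase of the hydroxy member lies 13.2 kcal/mol below that of the methyl member.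

What do the two transition states look like? The charges are IAO charges and the bond orders are of Wiberg's kind, in the IAO basis, at B3LYP-D3(BJ)/def2-SVP. The transition state is central in both members. The varied group stands on C2. The bond to take up next is O7-C2, the one that forms at that carbon. Between the two members, the share of its change in bond order that O7-C2 has made at the transition state of the methyl member, 34%, is larger than that at the transition state of the hydroxy member, 28%. At the opposite carbon of the old double bond, the bond in question is C6-C5, and the share of its change in bond order that C6-C5 has made at the transition state of the hydroxy member, 66%, is larger than that at the transition state of the methyl member, 58%. At the transition state of the hydroxy member, C6-C5 is further along than O7-C2, and C6-C5 is further along than O7-C2 at the transition state of the methyl member. Then there is C6-O7, the bond that breaks. C6-C5 is further along than C6-O7 at the transition state of the hydroxy member, and at the transition state of the methyl member, C6-C5 is further along than C6-O7. The two members are about the same in the share of its change in bond order that C6-O7 has made, the charge on C6 and the charge on C5, all at the transition state.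

At the end of the path stand the two products, `CC(=O)C(N)C(O)O` and `CC(=O)[C@@H](N)[C@H](C)O`. The reaction energy in electronic energy between the minima at the two ends of the path at ωB97M-V/def2-TZVP//B3LYP-D3(BJ)/def2-SVP in the gas phase for the methyl member, 5.0 kcal/mol, is higher than that for the hydroxy member, -7.6 kcal/mol.

Back at the transition state, two charges remain to be read. On C2 itself, the charge on C2 at the transition state of the methyl member, 0.10 e, is more negative than that at the transition state of the hydroxy member, 0.27 e. The oxygen arriving at that carbon is O7, and the charge on O7 at the transition state of the methyl member, -0.54 e, is more positive than that at the transition state of the hydroxy member, -0.59 e. Does the charge on O7 at the transition state go along with the barrier here?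

In this pair the lower barrier in electronic energy above the complex of the two partners at ωB97M-V/def2-TZVP//B3LYP-D3(BJ)/def2-SVP in the gas phase goes with the more negative charge on O7 at the transition state.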